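`O=[S@@:4](c1ccccc1)[O:6][CH2:1][C:2](C(F)F)=[CH2:7]`

We have to make C7-S4 and break C1-O6, and here is the step on the board: `O=[S@@:4](c1ccccc1)[O:6][CH2:1][C:2](C(F)F)=[CH2:7]>>O=[S:4](c1ccccc1)([CH2:7][C:2](C(F)F)=[CH2:1])=[O:6]`. As drawn, from left to right, this step is a [2,3] rearrangement of an allyl sulfinate to an allyl sulfone.

Let us walk round the atoms. S4 carries the phenyl ring and a terminal oxygen, and in the reactant it is also bonded to O6, which is bonded to C1. C1 is bonded to C2, and C2 bears the difluoromethyl group and the double bond to C7. At the transition state the reacting atoms form a ring of five atoms: S4, O6, C1, C2 and C7. In the drawn product, C2-C1 rises to a double bond, C7-C2 drops to a single bond and O6-S4 rises to a double bond.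

Now our questions. How high is the saddle point? Does that number change when we change the kind of energy? From which point do we count it? And where does the step end?

Let us fix our terms: the level is ωB97M-V/def2-TZVP//B3LYP-D3(BJ)/def2-SVP in the gas phase, the energies are given in electronic energy and a barrier is counted from the reactant at its lowest located minimum, unless something else is named. On those terms the calculation gives a barrier that comes to 37.4 kcal/mol above the reactant at its lowest located minimum, in electronic energy at ωB97M-V/def2-TZVP//B3LYP-D3(BJ)/def2-SVP in the gas phase.

We now walk through the kinds of energy, one at a time. With zero-point energy included, we arrive at a barrier that comes to 36.1 kcal/mol above the reactant at its lowest located minimum, in electronic energy with zero-point energy at ωB97M-V/def2-TZVP//B3LYP-D3(BJ)/def2-SVP in the gas phase. Enthalpy brings us to a barrier that comes to 35.9 kcal/mol above the reactant at its lowest located minimum, in enthalpy at ωB97M-V/def2-TZVP//B3LYP-D3(BJ)/def2-SVP in the gas phase. As a shift, going from electronic energy to enthalpy at B3LYP-D3(BJ)/def2-SVP in the gas phase lowers the barrier, counted from the reactant at its lowest located minimum, by 1.5 kcal/mol. Free energy is next, with a barrier that comes to 36.1 kcal/mol above the reactant at its lowest located minimum, in free energy (harmonic, 1 atm) at ωB97M-V/def2-TZVP//B3LYP-D3(BJ)/def2-SVP in the gas phase.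

The treatment of low modes after Grimme gives each vibration an entropy between that of a harmonic oscillator and that of a free rotor, the softer the vibration the closer to the rotor, while zero-point energy and enthalpy stay harmonic. That treatment brings us to a barrier that comes to 36.2 kcal/mol above the reactant at its lowest located minimum, in free energy (low modes after Grimme, 1 atm) at ωB97M-V/def2-TZVP//B3LYP-D3(BJ)/def2-SVP in the gas phase.

Next we change the standard state, and the harmonic treatment gives us a barrier that comes to 36.1 kcal/mol above the reactant at its lowest located minimum, in free energy (harmonic, 1 M) at ωB97M-V/def2-TZVP//B3LYP-D3(BJ)/def2-SVP in the gas phase. The Grimme treatment at that standard state gives us a barrier that comes to 36.2 kcal/mol above the reactant at its lowest located minimum, in free energy (low modes after Grimme, 1 M) at ωB97M-V/def2-TZVP//B3LYP-D3(BJ)/def2-SVP in the gas phase.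

What about the zero of the count? We have one molecule here, and the minimum at the reactant end of the path is a starting point of its own. From there we write a barrier that comes to 35.8 kcal/mol above the minimum at the reactant end of the path, in electronic energy at ωB97M-V/def2-TZVP//B3LYP-D3(BJ)/def2-SVP in the gas phase.

Where does the step lead? We note a reaction energy that comes to 2.4 kcal/mol between the minima at the two ends of the path, in electronic energy at B3LYP-D3(BJ)/def2-SVP in the gas phase. We also note a reaction energy that comes to -11.9 kcal/mol between the minima at the two ends of the path, in electronic energy at ωB97M-V/def2-TZVP//B3LYP-D3(BJ)/def2-SVP in the gas phase.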